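Let me look at what is drawn. Here is the step: `c1csc([C:3]#[N+:2][O-:8])c1.CN(C)[C:6]#[C:5]C>>CN(C)[c:6]1[c:3](-c2cccs2)[n:2][o:8][c:5]1C`. In the left-hand reactant, a thiophene ring is bonded to C3 through its carbon next to sulfur. C3 is joined to N2, and N2 to O8. N2 carries the formal plus charge and O8 the formal minus charge. In the other reactant, C6 and C5 are the two alkyne carbons: C6 bears a dimethylamino group and C5 bears a methyl group. In the product I find a ring of five atoms: C3, N2, O8, C5 and C6. I count two new bonds, C3-C6 and O8-C5. The thiophene ring is still on C3, the dimethylamino group on C6 and the methyl group on C5.

As drawn, from left to right, this step is a 1,3-dipolar cycloaddition of a nitrile oxide to an alkyne.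

Now I want a height for the saddle point. The word "barrier" has to be pinned down. Which level stands behind it? From which minimum do I count? What happens to the number when I keep the structures and change the level?

I settle the terms: here the level is ωB97M-V/def2-TZVP//B3LYP-D3(BJ)/def2-SVP in the gas phase, energies are told in electronic energy and a barrier is measured from the complex of the two partners, save where something else is named. On those terms, the step costs a 22.9 kcal/mol barrier at ωB97M-V/def2-TZVP//B3LYP-D3(BJ)/def2-SVP in the gas phase, in electronic energy, above the complex of the two partners.

That is one number for one saddle point. I keep the structures and change the level. Level after level on the same structures (the saddle point and the minima on both sides, from B3LYP-D3(BJ)/def2-SVP), the barrier in electronic energy above the complex of the two partners in the gas phase reads 21.3 kcal/mol at B3LYP-D3(BJ)/def2-SVP, 21.7 kcal/mol at B3LYP-D3(BJ)/def2-TZVP, 21.3 kcal/mol at PBE0-D3(BJ)/def2-SVP and 22.9 kcal/mol at ωB97M-V/def2-TZVP.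

Two comparisons remain, each against the level that produced the geometries. I start with the other basis set. From B3LYP-D3(BJ)/def2-SVP to B3LYP-D3(BJ)/def2-TZVP//B3LYP-D3(BJ)/def2-SVP the barrier, counted from the complex of the two partners, moves by 0.4 kcal/mol: the two values count as about the same; both barriers are in electronic energy in the gas phase. I go on to the other functional. From B3LYP-D3(BJ)/def2-SVP to PBE0-D3(BJ)/def2-SVP//B3LYP-D3(BJ)/def2-SVP the barrier, counted from the complex of the two partners, moves by 0.0 kcal/mol: the two values count as about the same; both barriers are in electronic energy in the gas phase.

Now I leave the saddle point and go to the end of the path, the product ring.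

The step has a reaction energy of -70.4 kcal/mol at B3LYP-D3(BJ)/def2-SVP in the gas phase, in electronic energy, between the minima at the two ends of the path.

It also has a reaction energy of -78.0 kcal/mol at ωB97M-V/def2-TZVP//B3LYP-D3(BJ)/def2-SVP in the gas phase, in electronic energy, between the minima at the two ends of the path.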